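Note to self, on one reaction, written so I can rerun it in my head. The forecaster saw the structures, the bonds that change, the level, the medium and the question put to it. It saw no number of the calculation: no energy, no length, no bond order. The molecules it had in front of it: `c1csc(/[CH:6]=[CH:3]/[CH:4]=[CH2:8])c1.CO/[CH:9]=[CH:1]/C#N>>CO[C@@H:9]1[CH2:8][CH:4]=[CH:3][C@@H:6](c2cccs2)[C@H:1]1C#N`. As drawn, from left to right, this step is a Diels-Alder reaction. Partner A is `[CH2:8]=[CH:4]/[CH:3]=[CH:6]/c1cccs1`, which bears C3, C4, C6 and C8, and partner B is `CO/[CH:9]=[CH:1]/C#N`, which bears C1 and C9.

Reading the drawing comes before anything else. C8 is the methylene end of partner A, and C6, at the other end of the four-carbon chain, carries the thiophene ring. In partner B, C9 carries the methoxy group and C1 carries the cyano group. Two bonds form, C8-C9 and C6-C1, and they close the six-membered ring of the product. Inside that ring C4-C3 rises to a double bond, while C8-C4, C3-C6 and C9-C1 each drop to a single bond. Each substituent stays on the carbon that bore it.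

Now the reasoning from the drawing alone. The forecaster reasoned that the thiophene ring on C6 would raise the occupied frontier orbital of partner A. It reasoned that nucleophilic character would gather at the far terminus C8. The forecaster thought the cyano group on C1 would make C9 the most electrophilic site, while the methoxy group on C9 would blunt that electrophilicity. The forecaster inferred that C8-C9 should be the shorter forming bond at the transition state and C6-C1 the longer one. It argued that C6 would be held back by its thiophene ring, and that C1 would take on negative character only late. The forecaster assumed that the methoxy group would make partner B less reactive. It thought the thiophene ring would compensate only partly. The barrier estimate should come from balancing those two effects. The forecaster judged partner B to be weakly activated, and mistook that for a reason why the transition state should be early, though lower reactivity points, if anything, to a later one.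

Now the calculation, geometry first. The optimised saddle point has a C8-C9 distance of 2.02 Å at the transition state. The forecast of 2.15 Å for C8-C9 is 0.13 Å longer than the calculated value and counts as a hit. The other forming bond comes in with a C6-C1 distance of 2.42 Å. The forecast of 2.48 Å for C6-C1 is 0.06 Å longer than the calculated value and counts as a hit. For scale, the finished ring has a C8-C9 distance of 1.53 Å at the product end of the path and a C6-C1 distance of 1.56 Å.

Distances need a second measure beside them. Bond orders are Wiberg bond orders in the IAO basis and charges are IAO charges, at B3LYP-D3(BJ)/def2-SVP. How far have the two new bonds come? The saddle point carries a bond order of 0.50 for C8-C9 at the transition state and a bond order of 0.27 for C6-C1. C8-C9 has covered 51% of the way to its product bond order, and C6-C1 has covered 29% of the way to its product bond order. The two forming bonds have made 40% of their change in bond order on average. The blind forecast that the transition state would be early holds: the transition state is early. The path runs in one stage.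

Next, the bonds that were already there. Along the chain of partner A the saddle point has a bond order of 1.47 for C4-C3 at the transition state, a bond order of 1.38 for C8-C4 and a bond order of 1.38 for C3-C6. Between the two alkene carbons of partner B stands a bond order of 1.30 for C9-C1.

Does charge pass between the partners at that point? Partner A has given up 0.10 e of charge at the transition state, and partner B has taken up 0.10 e of charge at the transition state. For the two frontier pairings, the gap from the HOMO of partner A to the LUMO of partner B at B3LYP-D3(BJ)/def2-SVP, 4.7 eV, is smaller than the gap from the HOMO of partner B to the LUMO of partner A at B3LYP-D3(BJ)/def2-SVP, 5.3 eV.

Then the energy. The level is ωB97M-V/def2-TZVP//B3LYP-D3(BJ)/def2-SVP in the gas phase, the energies are given in electronic energy and a barrier is counted from the separated molecules, unless something else is named. This step's numbers are for its endo transition state, which lies above the exo one. Bending each partner into its saddle-point shape has a price: the electronic distortion energy of partner B at B3LYP-D3(BJ)/def2-SVP in the gas phase, 16.4 kcal/mol, is smaller than that of partner A, 24.0 kcal/mol. The 24.0 kcal/mol of electronic energy to distort partner A, the 16.4 kcal/mol of electronic energy to distort partner B and the electronic interaction energy of -21.2 kcal/mol between them add up to the barrier of 19.2 kcal/mol in electronic energy above the separated molecules at B3LYP-D3(BJ)/def2-SVP in the gas phase. The step as a whole comes to a reaction energy of -36.4 kcal/mol between the separate, relaxed molecules of the two sides, in electronic energy at ωB97M-V/def2-TZVP//B3LYP-D3(BJ)/def2-SVP in the gas phase. For the climb itself, the calculation gives a 25.2 kcal/mol barrier above the separated molecules, in electronic energy at ωB97M-V/def2-TZVP//B3LYP-D3(BJ)/def2-SVP in the gas phase. The blind forecast of 23.0 kcal/mol for the barrier in electronic energy above the separated molecules at ωB97M-V/def2-TZVP//B3LYP-D3(BJ)/def2-SVP in the gas phase lies 2.2 kcal/mol under the calculated value.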